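`c1cc([C@:6]23[CH:11]=[CH:5][C@H:3]([CH:1]=[CH:4]2)[CH2:8][CH2:10]3)ccn1`

A pyridyl group sits on C6 and one hydrogen sits on C3 in the step `c1cc([C@:6]23[CH:11]=[CH:5][C@H:3]([CH:1]=[CH:4]2)[CH2:8][CH2:10]3)ccn1>>c1cc(-[c:6]2[cH:11][cH:5][cH:3][cH:1][cH:4]2)ccn1.[CH2:8]=[CH2:10]`.

The step drawn here, read from left to right, is a retro-Diels-Alder loss of an alkene from a bicyclooctadiene to an arene.

How is the reactant built? Three two-carbon bridges join the bridgehead carbons C6 and C3. One bridge runs through C11 and C5 and holds the double bond C11-C5. A second runs through C4 and C1 and holds the double bond C1-C4. The third runs through C10 and C8, two methylene carbons joined by a single bond. C11, C5, C1 and C4 each bear one hydrogen.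

What sits on the frame beyond these atoms? C6 bears no hydrogen, and its fourth bond goes to the pyridine ring, at the ring carbon opposite the nitrogen. None of the bonds of that ring stands among those that change. The frame carries no other substituent.

Which bonds are lost? Two bonds break: C6-C10 and C3-C8. These are the links between the saturated bridge and the two bridgeheads. No bond forms between atoms that were unbonded in the reactant, and every other change is a change of order between atoms already joined.

What becomes of the saturated bridge? C8-C10 rises to a double bond, and C8 and C10 leave as ethene, each carbon bearing two hydrogens.

What becomes of the other two bridges? C6, C11, C5, C3, C1 and C4 already form a ring in the reactant. C6-C11, C6-C4, C5-C3 and C3-C1 gain double-bond character. C11-C5 and C1-C4 are drawn double in the reactant and as ring bonds of a benzene ring in the product. That benzene ring is what is new in phenylpyridine, with C6 bearing the pyridyl group and C3 its one hydrogen.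

Both barriers count from the reactant at its lowest located minimum, at B3LYP-D3(BJ)/def2-SVP, with geometries and harmonic frequencies of that level, as an ideal gas at 298.15 K and 1 atm; in this class one molecule passes through the saddle point. Added here are the changes in zero-point energy and thermal enthalpy and the entropy term, which is minus the temperature times the change in entropy. In electronic energy 26.4 kcal/mol, in free energy 23.5 kcal/mol: this reaction's correction comes to -2.9 kcal/mol. One molecule keeps its translation and nearly all its rotation: the entropy term alone comes to -0.7 kcal/mol. In the 113 reactions counted for this class the median correction is -3.0 kcal/mol, four in five from -3.4 kcal/mol to -2.7 kcal/mol; here it lies inside that range. Among these reactions a correction of -3.0 kcal/mol brought the electronic barrier to the one in free energy, within a margin of 0.4 kcal/mol, in at least four cases in five. Here: 23.4 kcal/mol with the median correction, 23.5 kcal/mol by the calculation: 0.1 kcal/mol apart, inside the margin. B3LYP-D3(BJ)/def2-SVP puts this step's electronic barrier too low: on the same geometries ωB97M-V/def2-TZVP gives 33.8 kcal/mol.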